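`O=[c:6]1[o:8][n:9][c:2](-[c:5]2ccccn2)[o:3]1>>O=[C:6]=[O:8].c1cc[c:5]([N:9]=[C:2]=[O:3])nc1`

`O=[c:6]1[o:8][n:9][c:2](-[c:5]2c(F)c(F)c(F)c(F)c2F)[o:3]1>>O=[C:6]=[O:8].Fc1c(F)c(F)[c:5]([N:9]=[C:2]=[O:3])c(F)c1F`

The two reactions shown share their class: either one, taken from left to right as drawn, is a loss of carbon dioxide from a dioxazolone to an isocyanate (the Lossen type).

The 2-pyridyl member and the pentafluorophenyl member have the same change of atoms: on the left-hand side of each stands a single molecule with a five-membered ring, and on the right-hand side stand two molecules. The ring of the left-hand molecule runs C2, O3, C6, O8, N9 and back to C2, and C6 bears a carbonyl oxygen outside the ring. One molecule on the right-hand side is carbon dioxide, made up of C6, O8 and that carbonyl oxygen. The other is the isocyanate, in which N9 stands between C5 and C2, and C2 ends in O3. The right-hand side has one bond that the left-hand side lacks: C5-N9 forms. Three bonds are gone: C5-C2 breaks, N9-O8 breaks and C6-O3 breaks. In the isocyanate, C2-O3 rises to a double bond; in carbon dioxide, O8-C6 rises to a double bond.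

The one group that is changed is the substituent on C2: a 2-pyridyl group in the 2-pyridyl member, a pentafluorophenyl group in the pentafluorophenyl member. Its point of attachment is C5, and this ring atom of the group is itself one of the atoms whose bonds change. On the left-hand side the group stands on C2 through C5; on the right-hand side it stands on N9 through C5. Next to C5 in the 2-pyridyl group lies the ring nitrogen; next to C5 in the pentafluorophenyl group lie two carbons that each bear fluorine.

The level B3LYP-D3(BJ)/def2-SVP and electronic energy are common to the four reaction energies; a reaction energy is, for both members, the difference between the separate, relaxed molecules of the two sides, left-hand side subtracted from right-hand side; the four numbers rest on the structures optimised in the gas phase; reaction energies are ranked with their signs, the more negative being the lower, and not ranked at 1.0 kcal/mol or less apart.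

In the gas phase, -47.1 kcal/mol is computed as the reaction energy of the 2-pyridyl member, -45.7 kcal/mol as that of the pentafluorophenyl member, so that the 2-pyridyl member lies 1.4 kcal/mol lower.

The 2-pyridyl member has a reaction energy of -44.9 kcal/mol in a conductor-like polarizable continuum model of acetonitrile, the pentafluorophenyl member one of -43.8 kcal/mol: a difference of 1.1 kcal/mol, and the 2-pyridyl member lies lower.

The difference, the pentafluorophenyl member's reaction energy less the 2-pyridyl member's, is itself a reaction energy: that of a formal exchange, the pentafluorophenyl member's reaction run forwards and the 2-pyridyl member's run backwards.

The 2-pyridyl member's reaction energy shifts by +2.2 kcal/mol between the gas phase and the conductor-like model of acetonitrile; the pentafluorophenyl member's shifts by +1.9 kcal/mol; the difference was +1.4 kcal/mol and becomes +1.1 kcal/mol: a change of 0.3 kcal/mol.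

The count for this class covers 269 pairs built from 190 reactions: 0.2 kcal/mol is the median size of a difference's change, 1.1 kcal/mol that of a reaction energy's shift; in eight pairs out of ten the change is 0.5 kcal/mol or less; for the 104 pairs that can be ranked in the gas phase, the ranking in the conductor-like model of acetonitrile is the same in 96, reversed in none and too close to call in 8; this pair was itself counted for the class.

If a pair is a new one of this class, the difference in the conductor-like model of acetonitrile can be put equal to the one in the gas phase, a rule that is off by 0.5 kcal/mol or less eight times out of ten; in 96 of the 104 ranked pairs the lower member stays the same; for a single reaction energy the median shift is 1.1 kcal/mol: at least twice a difference's 0.2 kcal/mol; the counts compare one setting with the other and give no verdict on the continuum model.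

In this pair the difference changes by 0.3 kcal/mol, within the rule's 0.5 kcal/mol; in the gas phase as in the conductor-like model of acetonitrile, the lower reaction energy belongs to the 2-pyridyl member.

How often such an estimate holds was counted on some computed cases of the class; for further cases it may hold less often.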